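Look first at the two bridgeheads of this bicyclic molecule, `COC[C@:6]12[CH:2]=[CH:5][C@H:1]([CH2:3][CH2:9]1)[C:11](C#N)=[C:8]2C#N`. C6 carries the methoxymethyl group, and C1 carries a hydrogen. Each bridgehead has a neighbour with a cyano group: C8 sits next to C6, and C11 sits next to C1. C8 and C11 share one double bond, C2 and C5 share the other, and C3 and C9 make up the two-carbon bridge. Written out with its labels, the reaction is `COC[C@:6]12[CH:2]=[CH:5][C@H:1]([CH2:3][CH2:9]1)[C:11](C#N)=[C:8]2C#N>>COC[c:6]1[cH:2][cH:5][cH:1][c:11](C#N)[c:8]1C#N.[CH2:3]=[CH2:9]`. As drawn, from left to right, this step is a retro-Diels-Alder loss of an alkene from a bicyclooctadiene to an arene.

Which bonds must go? C6-C9 and C1-C3 break. C6, C2, C5, C1, C11 and C8 end up in the ring of the arene `COCc1cccc(C#N)c1C#N`, and C3 and C9 leave as `C=C`.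

What would you expect from these structures alone? The forecaster reasoned that fully substituted C6 would tolerate developing radical or cationic character better than C1, so C6-C9 should lengthen ahead of C1-C3. It still expected a single concerted stage through one transition state. Both bridge bonds would have to stretch before the stabilisation of the arene could be felt, so the forecaster pictured a central transition state. The forecaster also judged that forming the arene and carrying the cyano groups should keep the barrier toward the low end of its range.

Now walk along the path with C6-C9 and C1-C3 in view. By bond order is meant the Wiberg bond order in the IAO basis, by charge the IAO charge. Barriers are counted from the minimum at the reactant end of the path; unless something else is named they are given in electronic energy, in the gas phase, at B3LYP-D3(BJ)/def2-SVP.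

Take C6-C9 and C1-C3 as your gauge: at 5% of the stretch of the path in which the bonds change the electronic energy at B3LYP-D3(BJ)/def2-SVP in the gas phase is 7.6 kcal/mol above the minimum at the reactant end of the path, with C6-C9 at 1.73 Å (bond order 0.86), C1-C3 at 1.70 Å (0.89).

Where does the transition state lie? The transition state lies at 44% of the stretch of the path in which the bonds change. The blind forecast that the transition state would be central holds: the two breaking bonds have made 51% of their change in bond order at the transition state, on average: by that measure (under 40% early, over 60% late) it is central; where it lies on the way, in per cent of the stretch, is another measure.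

How high is the climb? The climb comes out as a 35.5 kcal/mol barrier in electronic energy above the minimum at the reactant end of the path at ωB97M-V/def2-TZVP//B3LYP-D3(BJ)/def2-SVP in the gas phase. Beside it stands a 29.0 kcal/mol barrier in electronic energy above the minimum at the reactant end of the path at B3LYP-D3(BJ)/def2-SVP in the gas phase. The blind forecast of 33.0 kcal/mol for the barrier in electronic energy above the minimum at the reactant end of the path at B3LYP-D3(BJ)/def2-SVP in the gas phase came out 4.0 kcal/mol too high.

Do C6-C9 and C1-C3 change one after the other? The blind forecast that C6-C9 would change before C1-C3 along the path does not hold: along the path C6-C9 and C1-C3 change together. C6-C9 reaches half of its change at 43% of the stretch of the path in which the bonds change, and C1-C3 reaches half of its change at 44% of that stretch. As for the shape of the path, the blind forecast that the path would run in one stage holds: along the path the bonds change in one stage.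

Read C6-C9 and C1-C3 once more on the other side of the saddle: at 99% of the stretch of the path in which the bonds change the electronic energy at B3LYP-D3(BJ)/def2-SVP in the gas phase is 9.7 kcal/mol above the minimum at the reactant end of the path, with C6-C9 at 2.62 Å (bond order 0.05), C1-C3 at 2.65 Å (0.05). At 99% of that stretch the path is not yet at its end: the energy there lies 12.8 kcal/mol above the minimum at the product end of the path. The calculation gives a reaction energy of -3.1 kcal/mol in electronic energy between the minima at the two ends of the path at B3LYP-D3(BJ)/def2-SVP in the gas phase.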